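As drawn, the reacting atoms of the two molecules carry quite different neighbours. In tert-butylketene, `CC(C)(C)[CH:6]=[C:8]=O`, C6 is the terminal ketene carbon and bears a tert-butyl group and one hydrogen. Its neighbour C8 is the central ketene carbon, double-bonded to C6 and to an unlabelled oxygen, and it bears no substituent. In fluoroketene, `FC=[C:5]=[O:3]`, C5 is the central ketene carbon, double-bonded to O3 and to an unlabelled terminal carbon. That terminal carbon bears the fluorine and one hydrogen, and it takes no part in the new ring bonds. The fluorine thus stands one atom away from C5, whereas the tert-butyl group stands directly on the reacting atom C6.

The whole change, in a single step, is `CC(C)(C)[CH:6]=[C:8]=O.FC=[C:5]=[O:3]>>CC(C)(C)[C@@H:6]1[C:8](=O)[O:3]/[C:5]1=C\F`. The terminal carbon of tert-butylketene joins the central carbon of fluoroketene as C6-C5 forms, and the oxygen of fluoroketene joins the central carbon of tert-butylketene as C8-O3 forms. C6-C8 drops to a single bond, and C5-O3 drops to a single bond. Nothing breaks outright in the drawing.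

The product, `CC(C)(C)[C@@H:6]1[C:8](=O)[O:3]/[C:5]1=C\F`, has a four-membered ring of three carbons and one oxygen. Its ring atoms run C6, C8, O3, C5. The tert-butyl group remains on C6, which keeps its hydrogen and is drawn as a stereocentre of one configuration. C8 keeps its unlabelled oxygen as a carbonyl group and is bonded to the ring oxygen O3, so the ring contains a cyclic ester. C5 keeps its double bond to the unlabelled carbon, which now lies outside the ring and still bears the fluorine and the hydrogen. The drawing fixes one geometry at this exocyclic double bond.

47 reactions that we have computed ourselves make up a card of this reaction's class: each, as drawn, a [2+2] cycloaddition of two ketenes to a 4-alkylidene beta-lactone (the diketene type), each with a path that joins its two ends; all of them pair two ketenes with at most one group each, and have a halogen as their varied group. At ωB97M-V/def2-TZVP//B3LYP-D3(BJ)/def2-SVP in the gas phase, all energies are electronic; a barrier counts from the separated molecules. The card's barriers have a median of 13.7 kcal/mol; eight of ten lie between 9.3 kcal/mol and 18.6 kcal/mol. With each member left out in turn, the median of the others misses its barrier by 2.9 kcal/mol on the mean and comes within two kcal/mol for 40% of them. Made without this reaction, the estimate is 13.8 kcal/mol. Computed for this reaction itself, the barrier is 9.9 kcal/mol. This barrier lies inside the span in which eight of ten of the card's barriers lie. The estimate missed by 3.9 kcal/mol, too high; that is larger than the card's mean error of 2.9 kcal/mol. At the saddle point, for C6-C5 eight of ten of the card's reactions have 1.64 Å to 1.92 Å, the card estimates 1.79 Å, and the calculation gives 1.68 Å; for C8-O3 eight of ten of the card's reactions have 2.35 Å to 2.60 Å, the card estimates 2.44 Å, and the calculation gives 2.50 Å. By how far its bonds have changed, this is a central transition state.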